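`c1cncc([C:1](/[CH:9]=[CH:5]\[CH3:3])=[O:8])c1`

One bond has to form, H3-O8, and one has to break, H3-C3, in the step `c1cncc([C:1](/[CH:9]=[CH:5]\[CH3:3])=[O:8])c1>>c1cncc(/[C:1](=[CH:9]/[CH:5]=[CH2:3])[OH:8])c1`. As drawn, from left to right, this step is a [1,5] sigmatropic shift of hydrogen from a methyl group, cis to the carbonyl group, to the oxygen of an enone or enal, giving a dienol.

Read the labels along the chain. C3 is the methyl carbon and carries H3, along with two other hydrogens that stay in place. C3 is bonded to C5, C5 is doubly bonded to C9, C9 is bonded to the carbonyl carbon C1, and C1 is doubly bonded to O8. C1 also carries a pyridine ring, whose atoms have no labels in this step. C5 and C9 each carry one hydrogen, and the drawing leaves these where they are. The skeleton of C3, C5, C9, C1 and O8 stays connected in the same sequence on both sides of the arrow, and H3 is the one atom that changes its partner.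

The drawn bonds of the chain change as well. In the product C3-C5 rises to a double bond, C5-C9 drops to a single bond, C9-C1 rises to a double bond and C1-O8 drops to a single bond. O8 carries the former H3 there as a hydroxyl group, and the carbonyl group is gone.

With the structures read, the path comes next. For everything along it, unless the sentence names something else, read every energy as electronic energy at B3LYP-D3(BJ)/def2-SVP in the gas phase and every barrier as measured from the minimum at the reactant end of the path. Bond orders are Wiberg bond orders in the IAO basis and charges are IAO charges. The path runs in one stage.

On the left of the arrow H3 is bonded to C3 alone, and on the right to O8 alone. Where on the way between the two does the transition state lie? The transition state comes at 42% of the stretch of the path in which the bonds change.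

The atoms to look at there are C3, H3 and O8. What are the two distances to H3 at that saddle point, and how high does it stand? 42% of the way along the stretch of the path in which the bonds change, the electronic energy at B3LYP-D3(BJ)/def2-SVP in the gas phase lies 27.2 kcal/mol above the minimum at the reactant end of the path; H3-O8 measures 1.25 Å (bond order 0.42), H3-C3 measures 1.39 Å (0.44). The climb comes out as a barrier of 27.2 kcal/mol at B3LYP-D3(BJ)/def2-SVP in the gas phase, in electronic energy, above the minimum at the reactant end of the path. Next to it stands a barrier of 30.4 kcal/mol at ωB97M-V/def2-TZVP//B3LYP-D3(BJ)/def2-SVP in the gas phase, in electronic energy, above the minimum at the reactant end of the path.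

How far have H3-O8 and H3-C3 changed in bond order at the transition state? The two forming and breaking bonds have made 53% of their change in bond order at the transition state, on average: by that measure (under 40% early, over 60% late) it is central; where it lies on the way, in per cent of the stretch, is another measure.

O8 and C3 remain the atoms of interest on the product side of the saddle. Where does H3 stand between them there? 75% of the way along the stretch of the path in which the bonds change, the electronic energy at B3LYP-D3(BJ)/def2-SVP in the gas phase lies 16.8 kcal/mol above the minimum at the reactant end of the path; H3-O8 measures 0.99 Å (bond order 0.73), H3-C3 measures 1.74 Å (0.10). The path goes on beyond the point at 75% of that stretch: the energy there is still 7.2 kcal/mol above the minimum at the product end of the path. The step has a reaction energy of 9.6 kcal/mol at B3LYP-D3(BJ)/def2-SVP in the gas phase, in electronic energy, between the minima at the two ends of the path.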